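Notes to self on `C[S:2]CC1CCC1.C[CH:7](C)[Br:4]>>C[S@+:2](CC1CCC1)[CH:7](C)C.[Br-:4]`. The forecaster thought of the sulfur going in at C7 from the side opposite the bromine, with the carbon-bromine bond stretching as the new sulfur-carbon bond grew.

The step drawn here, read from left to right, is a bimolecular alkylation of a sulfide by an alkyl halide to a sulfonium salt.

Partner A is `C[S:2]CC1CCC1`, which bears S2, and partner B is `C[CH:7](C)[Br:4]`, which bears Br4 and C7. Reading the drawing: S2 carries a methyl group and a cyclobutylmethyl group, and the ring on that arm has four carbons. C7 carries two methyl groups, a hydrogen and Br4. Across the arrow, S2-C7 forms and C7-Br4 breaks. The right-hand side shows S2 with three carbon neighbours and a formal positive charge, next to a free bromide ion.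

The forecaster argued that the two methyl groups on C7 would slow an attack from behind compared with a primary carbon, and that this would push the barrier up. The forecaster thought the cyclobutylmethyl arm would add some hindrance near the attacking lone pair. Bromine should be a good leaving group. The soft, polarizable sulfur should also pair well with a soft carbon centre. The forecaster judged the barrier from these effects.

For the saddle point, the forecaster expected C7-Br4 to be stretched past its normal length, with S2-C7 still long against its final value. It reasoned that bond making and bond breaking would be comparably advanced. It concluded that the transition state would sit in the middle of the path.

Now the calculation, starting with the frontier orbitals of the separate partners. The calculation places the HOMO of partner A at -6.2 eV at B3LYP-D3(BJ)/ma-def2-SVP (with p functions on hydrogen) and the LUMO of partner B at -0.6 eV at B3LYP-D3(BJ)/ma-def2-SVP (with p functions on hydrogen). The gap from the HOMO of partner B to the LUMO of partner A at B3LYP-D3(BJ)/ma-def2-SVP (with p functions on hydrogen), 8.0 eV, is larger than the gap from the HOMO of partner A to the LUMO of partner B at B3LYP-D3(BJ)/ma-def2-SVP (with p functions on hydrogen), 5.6 eV.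

On to the energies. What follows is electronic energy with zero-point energy at B3LYP-D3(BJ)/def2-TZVP on geometries from B3LYP-D3(BJ)/ma-def2-SVP (with p functions on hydrogen) in a conductor-like polarizable continuum model of acetonitrile wherever nothing else is named, with each barrier counted from the separated molecules; the geometries were optimised in that medium too. The two ends of the step are separated by a reaction energy of -6.8 kcal/mol in electronic energy with zero-point energy between the separate, relaxed molecules of the two sides at B3LYP-D3(BJ)/def2-TZVP//B3LYP-D3(BJ)/ma-def2-SVP (with p functions on hydrogen) in a conductor-like polarizable continuum model of acetonitrile. The climb between them comes out as a barrier of 12.8 kcal/mol in electronic energy with zero-point energy above the separated molecules at B3LYP-D3(BJ)/def2-TZVP//B3LYP-D3(BJ)/ma-def2-SVP (with p functions on hydrogen) in a conductor-like polarizable continuum model of acetonitrile. The blind forecast of 22.0 kcal/mol for the barrier in electronic energy with zero-point energy above the separated molecules at B3LYP-D3(BJ)/def2-TZVP//B3LYP-D3(BJ)/ma-def2-SVP (with p functions on hydrogen) in a conductor-like polarizable continuum model of acetonitrile was 9.2 kcal/mol too high.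

Next, the geometry, breaking bond first. Along the path the optimised structures have C7-Br4 measuring 2.03 Å at the reactant end of the path, then C7-Br4 measuring 2.68 Å at the transition state. The forecast of 2.50 Å for C7-Br4 was 0.18 Å too short.

The forming bond ends up as S2-C7 measuring 1.86 Å at the product end of the path. At the saddle point the computed structure has S2-C7 measuring 2.69 Å at the transition state. The forecast of 2.40 Å for S2-C7 was 0.29 Å too short.

Charges and bond orders are what remain to note: charges are IAO charges and bond orders are Wiberg bond orders in the IAO basis, at B3LYP-D3(BJ)/ma-def2-SVP (with p functions on hydrogen). The path takes a charge of -0.19 e on Br4 at the reactant end of the path to a charge of -0.71 e on Br4 at the transition state. On the attacking atom it takes a charge of 0.03 e on S2 at the reactant end of the path to a charge of 0.19 e on S2 at the transition state. The carbon between them goes from a charge of -0.06 e on C7 at the reactant end of the path to a charge of 0.10 e on C7 at the transition state. Per molecule, partner A has given up 0.22 e of charge at the transition state, and partner B has taken up 0.22 e of charge at the transition state.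

How far have the two bonds come? The saddle point carries an S2-C7 bond order of 0.28 at the transition state and a C7-Br4 bond order of 0.36. S2-C7 has covered 30% of the way to its product bond order, and C7-Br4 has covered 61% of the way to its product bond order. C7-Br4 is further along than S2-C7 at the transition state. Bond making and bond breaking are thus less evenly advanced than the forecaster expected. Along the path the bonds change in one stage. The two forming and breaking bonds have made 45% of their change in bond order on average at the transition state. The blind forecast that the transition state would be central holds: this is a central transition state.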